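`Fc1ccc[n:1][c:8]1[N:6]=[N+:4]=[N-:9]>>Fc1ccc[n:1]2[n:9][n:4][n:6][c:8]12`

`CCc1ccc[n:1][c:8]1[N:6]=[N+:4]=[N-:9]>>CCc1ccc[n:1]2[c:8]1[n:6][n:4][n:9]2`

One class holds both reactions shown: taken from left to right as drawn, either one is an azide-tetrazole ring closure.

One group separates the two reactions: the fluoro member carries a fluorine atom where the ethyl member carries an ethyl group. On the left-hand side of each stands a pyridine ring with an open azide chain on one ring carbon. The ring nitrogen is N1, the ring carbon bearing the chain is C8, and the chain runs from C8 through N6 and N4 to the terminal N9. N4 carries a formal positive charge and N9 a formal negative charge. On the right-hand side of each stands a fused ring system, in which a five-membered ring of four nitrogens and one carbon shares an edge with the six-membered ring. Both formal charges are gone there. The bond that the right-hand side has and the left-hand side lacks is N1-N9, the new bond that closes the five-membered ring; the drawing shows no bond gone. C8-N6, a single bond on the left-hand side, gains double-bond character in the fused ring. The changed group stands on none of the atoms N1, C8, N6, N4 or N9: in both members, on both sides, it sits on the ring carbon bonded to C8, next to an atom whose bonds change.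

Gas phase and electronic energy are common to the four reaction energies; either member's reaction energy is a difference between the reactant and the product, each at its lowest located minimum: right-hand side less left-hand side; a difference of 1.0 kcal/mol or less is too close to call; above that, the lower reaction energy is the more negative or less positive one; structures are not part of the comparison: reactants and products are those optimised at B3LYP-D3(BJ)/def2-SVP for both levels. At B3LYP/def2-SVP the fluoro member shows a reaction energy of 3.1 kcal/mol, the ethyl member one of 0.2 kcal/mol: a difference of 2.9 kcal/mol, and the ethyl member lies lower. The fluoro member's reaction energy at B3LYP-D3(BJ)/def2-SVP amounts to 2.4 kcal/mol, the ethyl member's to -0.3 kcal/mol; the difference comes to 2.7 kcal/mol, and the lower value belongs to the ethyl member. Subtracting the fluoro member's reaction energy from the ethyl member's gives the energy of a formal exchange: the ethyl member's reaction forwards, the fluoro member's backwards. From B3LYP/def2-SVP to B3LYP-D3(BJ)/def2-SVP, -0.7 kcal/mol is the shift of the fluoro member's reaction energy and -0.5 kcal/mol that of the ethyl member's; the difference reads -2.9 kcal/mol at B3LYP/def2-SVP and -2.7 kcal/mol at B3LYP-D3(BJ)/def2-SVP and so changes by 0.2 kcal/mol. In this class, where 447 pairs of 391 reactions are counted, signs aside, the median is 0.7 kcal/mol for a reaction energy's shift and 0.1 kcal/mol for a difference's change, and 0.1 kcal/mol bounds the change in eight pairs out of ten; a lower member can be named at B3LYP/def2-SVP in 166 pairs: at B3LYP-D3(BJ)/def2-SVP the same member is lower in 159, the other in none, and the call is too close in 7; this pair is one of the pairs counted for the class. Looking ahead to the next pair of this class, take the difference at B3LYP-D3(BJ)/def2-SVP to be its value at B3LYP/def2-SVP: within 0.1 kcal/mol of that value eight times out of ten; the lower member stays the lower in 159 of 166 pairs that can be ranked; one reaction energy alone shifts by 0.7 kcal/mol in the median, at least double the 0.1 kcal/mol of a difference; agreement between the two settings is counted; the accuracy of either level is a separate matter. In this pair the difference changes by 0.2 kcal/mol, outside the rule's 0.1 kcal/mol; the ethyl member stays the lower member, at B3LYP/def2-SVP and at B3LYP-D3(BJ)/def2-SVP.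

How often such an estimate holds was counted on some computed cases of the class; for further cases it may hold less often.

On the same geometries the more reliable ωB97M-V/def2-TZVP gives reaction energies of -3.5 kcal/mol for the fluoro member and -6.1 kcal/mol for the ethyl member. In electronic energy the step for the fluoro member is therefore downhill, not uphill.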